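`Cl[C:1][CH2:9]c1ccc(Br)cc1`

Which number is "the barrier" of the step below, and how far does that number depend on what is counted?

Start from the structures. C1 carries a chlorine atom and has just two bonds, one of them to C9. C9 carries two hydrogens, H9 among them, and a para-bromophenyl group. The step as drawn is `Cl[C:1][CH2:9]c1ccc(Br)cc1>>Cl/[CH:1]=[CH:9]/c1ccc(Br)cc1`. The step drawn here, read from left to right, is a 1,2-shift of hydrogen in a singlet carbene.

The H9-C1 bond forms, the H9-C9 bond breaks, and C9-C1 rises to a double bond. In the product, C1 holds chlorine and the former H9, while C9 holds the ring and its remaining hydrogen.

Three questions are open. How high is the saddle point between these two structures? How far does its height move with the kind of energy, and how far with the level of theory? Where does the step end?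

For the energies, the level is ωB97M-V/def2-TZVP//B3LYP-D3(BJ)/def2-SVP in the gas phase and the energies are given in electronic energy, unless something else is named; a barrier is counted from the reactant at its lowest located minimum. The calculation gives this step a barrier in electronic energy above the reactant at its lowest located minimum at ωB97M-V/def2-TZVP//B3LYP-D3(BJ)/def2-SVP in the gas phase that comes to 8.1 kcal/mol.

Now the kinds of energy, one after the other. Zero-point energy is the energy of vibration that a molecule retains even in its lowest vibrational state. With this term included, the step shows a barrier in electronic energy with zero-point energy above the reactant at its lowest located minimum at ωB97M-V/def2-TZVP//B3LYP-D3(BJ)/def2-SVP in the gas phase that comes to 6.3 kcal/mol. Passing to enthalpy, the step shows a barrier in enthalpy above the reactant at its lowest located minimum at ωB97M-V/def2-TZVP//B3LYP-D3(BJ)/def2-SVP in the gas phase that comes to 6.0 kcal/mol. Passing to free energy, the step has a barrier in free energy (harmonic, 1 atm) above the reactant at its lowest located minimum at ωB97M-V/def2-TZVP//B3LYP-D3(BJ)/def2-SVP in the gas phase that comes to 7.4 kcal/mol. Treating the low modes after Grimme, the step has a barrier in free energy (low modes after Grimme, 1 atm) above the reactant at its lowest located minimum at ωB97M-V/def2-TZVP//B3LYP-D3(BJ)/def2-SVP in the gas phase that comes to 6.7 kcal/mol.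

Last comes the standard state. With harmonic modes, the other standard state gives a barrier in free energy (harmonic, 1 M) above the reactant at its lowest located minimum at ωB97M-V/def2-TZVP//B3LYP-D3(BJ)/def2-SVP in the gas phase that comes to 7.4 kcal/mol. With the Grimme treatment, it gives a barrier in free energy (low modes after Grimme, 1 M) above the reactant at its lowest located minimum at ωB97M-V/def2-TZVP//B3LYP-D3(BJ)/def2-SVP in the gas phase that comes to 6.7 kcal/mol.

The same ladder can be walked at the level that made the geometries. What does zero-point energy do there? Going from electronic energy to electronic energy with zero-point energy at B3LYP-D3(BJ)/def2-SVP in the gas phase lowers the barrier, counted from the reactant at its lowest located minimum, by 1.8 kcal/mol. And enthalpy? Going from electronic energy to enthalpy at B3LYP-D3(BJ)/def2-SVP in the gas phase lowers the barrier, counted from the reactant at its lowest located minimum, by 2.1 kcal/mol. And free energy with harmonic modes? Going from electronic energy to free energy (harmonic, 1 atm) at B3LYP-D3(BJ)/def2-SVP in the gas phase moves the barrier, counted from the reactant at its lowest located minimum, by 0.7 kcal/mol, which counts as about the same. And free energy with the Grimme treatment? Going from electronic energy to free energy (low modes after Grimme, 1 atm) at B3LYP-D3(BJ)/def2-SVP in the gas phase lowers the barrier, counted from the reactant at its lowest located minimum, by 1.4 kcal/mol.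

What remains is the level of theory, with the kind of energy held at electronic energy and the geometries held fixed. What does each level give? Keeping the structures of the saddle point and of the minima on both sides as B3LYP-D3(BJ)/def2-SVP gave them, the barrier in electronic energy above the reactant at its lowest located minimum in the gas phase is 8.5 kcal/mol at B3LYP-D3(BJ)/def2-SVP, 7.6 kcal/mol at M06-2X/6-31G(d), 6.9 kcal/mol at M06-2X/def2-TZVP, 6.7 kcal/mol at PBE0-D3(BJ)/def2-TZVP and 8.1 kcal/mol at ωB97M-V/def2-TZVP.

Three of these levels can be held against the level of the geometries. First, set against B3LYP-D3(BJ)/def2-SVP, M06-2X/6-31G(d)//B3LYP-D3(BJ)/def2-SVP moves the barrier, counted from the reactant at its lowest located minimum, by 0.9 kcal/mol, which counts as about the same, both in electronic energy in the gas phase. Next, set against B3LYP-D3(BJ)/def2-SVP, M06-2X/def2-TZVP//B3LYP-D3(BJ)/def2-SVP lowers the barrier, counted from the reactant at its lowest located minimum, by 1.6 kcal/mol, both in electronic energy in the gas phase. Finally, set against B3LYP-D3(BJ)/def2-SVP, PBE0-D3(BJ)/def2-TZVP//B3LYP-D3(BJ)/def2-SVP lowers the barrier, counted from the reactant at its lowest located minimum, by 1.8 kcal/mol, both in electronic energy in the gas phase.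

Where does the step lead? The step has a reaction energy of -59.8 kcal/mol in electronic energy between the minima at the two ends of the path at ωB97M-V/def2-TZVP//B3LYP-D3(BJ)/def2-SVP in the gas phase. The calculation also finds a reaction energy of -64.9 kcal/mol in electronic energy between the minima at the two ends of the path at B3LYP-D3(BJ)/def2-SVP in the gas phase.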